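`C=C[C:2]#[N+:4][O-:9].CS[CH:5]=[CH2:6]`

Student: When these two molecules join to a ring, what happens to the bonds along the way, and how high is the hill?

Start with the bonds that have to be made, named by their atoms. C2-C5 forms, and O9-C6 forms. The whole change is `C=C[C:2]#[N+:4][O-:9].CS[CH:5]=[CH2:6]>>C=C[C:2]1=[N:4][O:9][CH2:6][C@H:5]1SC`. One reactant is `C=C[C:2]#[N+:4][O-:9]`. In it C2 carries a vinyl group and is drawn with a triple bond to N4, N4 bears a formal positive charge, and O9 bears a formal negative charge. The other reactant is `CS[CH:5]=[CH2:6]`. Here C5 carries the methylthio group, and C6 is the methylene end of the double bond.

Now read the product, `C=C[C:2]1=[N:4][O:9][CH2:6][C@H:5]1SC`. C2, N4, O9, C6 and C5 are linked in a ring of five atoms. As drawn, C2-N4 drops to a double bond, and C5-C6 drops to a single bond. The vinyl group stays on C2 and the methylthio group stays on C5, which is now a stereocentre. No bond is drawn as broken outright, so the task is to follow two closing contacts at the two ends of the three-atom unit.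

That leaves several open questions. How long are the two contacts at the start of the stretch in which the bonds change, and what is the energy there? Where on that stretch does the saddle point lie? How high is it? Does the path pass through one stage or through several? And at which place on the stretch has each new bond come halfway?

Two conventions are needed before any number appears. On the energies, the level is B3LYP-D3(BJ)/def2-SVP in the gas phase and the energies are given in electronic energy, unless something else is named; a barrier is counted from the complex of the two partners. On the bonding measures, the bond orders are of Wiberg's kind, in the IAO basis and the charges are IAO charges.

Look at the reactant end, at the gaps between C2 and C5 and between O9 and C6. There, 4% into the stretch of the path in which the bonds change, the electronic energy at B3LYP-D3(BJ)/def2-SVP in the gas phase stands at 12.8 kcal/mol above the complex of the two partners; C2-C5 is 2.60 Å long (bond order 0.06), O9-C6 is 2.53 Å long (0.06).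

Next comes the top of the hill. As for its place, the transition state lies at 35% of the stretch of the path in which the bonds change, and judged by how far the bond changes have come, the transition state is early. Its height comes out as a 19.4 kcal/mol barrier in electronic energy above the complex of the two partners at B3LYP-D3(BJ)/def2-SVP in the gas phase. On the same geometries, a second method yields a 21.9 kcal/mol barrier in electronic energy above the complex of the two partners at ωB97M-V/def2-TZVP//B3LYP-D3(BJ)/def2-SVP in the gas phase.

What about the shape of the route as a whole? In the calculation, the path runs in one stage.

Then the halfway marks of the two new bonds, each taken by itself. For the carbon-carbon contact, C2-C5 is half changed at 48% of the stretch of the path in which the bonds change. For the oxygen-carbon contact, O9-C6 is half changed at 54% of that stretch.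

Finally, go toward the product end and look at the same two distances again, now inside a ring that is closing, and at the energy relative to the starting complex. At that place, 73% into the stretch of the path in which the bonds change, the electronic energy at B3LYP-D3(BJ)/def2-SVP in the gas phase stands at 2.2 kcal/mol below the complex of the two partners; C2-C5 is 1.77 Å long (bond order 0.82), O9-C6 is 1.92 Å long (0.67).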